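Read off the drawings first. The azide in both reactions is `N#CC[N:4]=[N+:8]=[N-:1]`, with the cyanomethyl group on N4 and N1 as the terminal nitrogen. The ethoxy member is `N#CC[N:4]=[N+:8]=[N-:1].CCO[CH:6]=[C:3](C)C>>CCO[C@@H:6]1[N:4](CC#N)[N:8]=[N:1][C:3]1(C)C`. In the cyclopropyl member the alkene is `C[C:3](C)=[CH:6]C1CC1`. Both alkenes have two methyl groups on C3, and C6 has one hydrogen and the varied group. The one change sits directly on an atom that gains a bond. Two bonds form, N4-C6 and N1-C3, and the product holds a ring of five atoms.

What should the change do? The forecaster reasoned that the alkene would be the electron-rich partner. It reasoned that positive character should build at C6. The barrier should then depend on how high the occupied level of the alkene sits and how well the group on C6 carries that charge. The forecaster expected the oxygen lone pair of the ethoxy group to do both jobs strongly. It thought that the cyclopropyl group would donate through its bent bonds, but it expected weaker donation than from an oxygen lone pair. The forecaster concluded that the ethoxy member would have the lower barrier; it also guessed a size for the gap.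

Here the level is ωB97M-V/def2-TZVP//B3LYP-D3(BJ)/def2-SVP in the gas phase, energies are told in electronic energy and a barrier is measured from the separated molecules, save where something else is named. The blind forecast that the ethoxy member would have the lower barrier holds: the barrier in electronic energy above the separated molecules at ωB97M-V/def2-TZVP//B3LYP-D3(BJ)/def2-SVP in the gas phase for the cyclopropyl member, 17.6 kcal/mol, is higher than that for the ethoxy member, 15.9 kcal/mol. On the size of the gap, the blind forecast of 3.0 kcal/mol for the gap by which the ethoxy member would lie below the other, both barriers taken in electronic energy above the separated molecules at ωB97M-V/def2-TZVP//B3LYP-D3(BJ)/def2-SVP in the gas phase, came out 1.3 kcal/mol too large, which counts as a hit. Going from ethoxy to cyclopropyl on C6, the barrier in electronic energy above the separated molecules at ωB97M-V/def2-TZVP//B3LYP-D3(BJ)/def2-SVP in the gas phase of the cyclopropyl member lies 1.7 kcal/mol above that of the ethoxy member. The method behind the geometries has its own pair of barriers: the barrier in electronic energy above the separated molecules at B3LYP-D3(BJ)/def2-SVP in the gas phase for the cyclopropyl member, 11.1 kcal/mol, is higher than that for the ethoxy member, 9.1 kcal/mol.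

Now the two transition states. For what comes next, the charges are IAO charges and the bond orders are of Wiberg's kind, in the IAO basis, at B3LYP-D3(BJ)/def2-SVP. The transition state is early in both members. The two members are about the same in the mean share of their change in bond order that the two forming bonds have made and the charge on C3, all at the transition state.

The bond to ask about is N4-C6, the one that ends on the changed carbon. For the ethoxy member, N1-C3 is further along than N4-C6 at the transition state of the ethoxy member. How evenly do the two forming bonds change? The synchronicity at the transition state of the cyclopropyl member, 0.89, is larger than that at the transition state of the ethoxy member, 0.65. Where does the step end? The reaction energy in electronic energy between the separate, relaxed molecules of the two sides at ωB97M-V/def2-TZVP//B3LYP-D3(BJ)/def2-SVP in the gas phase for the ethoxy member, -37.9 kcal/mol, and that for the cyclopropyl member, -38.1 kcal/mol, are about the same.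

Back at the transition states, the charges on the reacting atoms are the contrast between the members. On C6, the atom with the varied group, the charge on C6 at the transition state of the ethoxy member, 0.12 e, is more positive than that at the transition state of the cyclopropyl member, -0.09 e. For N1, the charge on N1 at the transition state of the cyclopropyl member, -0.16 e, is more positive than that at the transition state of the ethoxy member, -0.19 e. At N4, the charge on N4 at the transition state of the ethoxy member, -0.31 e, is more negative than that at the transition state of the cyclopropyl member, -0.24 e. Does the charge on N4 go along with the barrier here?

In this pair the lower barrier in electronic energy above the separated molecules at ωB97M-V/def2-TZVP//B3LYP-D3(BJ)/def2-SVP in the gas phase goes with the more negative charge on N4 at the transition state.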